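What would somebody think on seeing `N[c:1]1o[cH:2][c:7](N)[cH:5]1` beside `N[C@@:1]12O[C@@H:2]1[C:7](N)=[CH:5]2`? The forecaster thought of a flat five-membered ring that has to pinch its two oxygen-flanking carbons toward each other. As drawn, C1 carries an amino group and is bonded to the ring oxygen and to C5. C2 carries a hydrogen and is bonded to the same oxygen and to C7, which bears the second amino group. In the product C1-C2 forms, so a three-membered ring with the oxygen is fused to a four-membered carbon ring.

The forecaster reasoned that the delocalised ring would be given up and that two small rings would have to be paid for. It expected the product to lie high above the reactant. The forecaster thought that the amino group on C1 would steady the starting ring, and it thought that the one on C7 would stay conjugated with the remaining double bond. The two effects should roughly cancel in the forecaster's view. The forecaster assumed that the reverse opening of the bicycle would be easy. The barrier should then be the reaction energy with a small reverse barrier on top. The forecaster concluded that the transition state would look like the product, with C1 and C2 expected to be pyramidal and the new contact expected to be somewhat stretched beyond a normal single bond.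

What has to be known before anything else? Whether there is one saddle point or several. In the calculation the path runs in one stage, and the saddle point has a single imaginary frequency of 558i cm-1.

How close have the two carbons come there? The optimised structure has C1-C2 measuring 1.81 Å at the transition state, to be set beside C1-C2 measuring 1.47 Å at the product end of the path. On that distance, the blind forecast of 1.85 Å for C1-C2 at the transition state came out 0.04 Å too long, which counts as a hit.

A length alone does not say how much bond there is. A convention is needed here: the bond orders are of Wiberg's kind, in the IAO basis and the charges are IAO charges, at B3LYP-D3(BJ)/def2-SVP. The saddle point shows a C1-C2 bond order of 0.48 at the transition state, and C1-C2 stands at 47% of its change in bond order. Around the carbon ring one finds a C1-C5 bond order of 0.99, a C7-C5 bond order of 1.55 and a C7-C2 bond order of 1.03. Do the two carbons polarise on the way? C1 goes from a charge of 0.30 e on C1 at the reactant end of the path to a charge of 0.42 e on C1 at the transition state. For its partner the analysis has a charge of -0.11 e on C2 at the reactant end of the path and a charge of -0.24 e on C2 at the transition state. Where on the path does the saddle point then stand? The blind forecast that the transition state would be late does not hold: this is a central transition state.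

What remains is the energy, and it needs its terms stated: the level is ωB97M-V/def2-TZVP//B3LYP-D3(BJ)/def2-SVP in the gas phase and the energies are given in electronic energy, unless something else is named; a barrier is counted from the minimum at the reactant end of the path. The product end comes with a reaction energy in electronic energy between the minima at the two ends of the path at ωB97M-V/def2-TZVP//B3LYP-D3(BJ)/def2-SVP in the gas phase that comes to 57.9 kcal/mol. How much does the height depend on the functional? The calculation finds a barrier in electronic energy above the minimum at the reactant end of the path at B3LYP-D3(BJ)/def2-SVP in the gas phase that comes to 77.2 kcal/mol. A second functional yields a barrier in electronic energy above the minimum at the reactant end of the path at M06-2X/def2-TZVP//B3LYP-D3(BJ)/def2-SVP in the gas phase that comes to 75.5 kcal/mol. The third value is a barrier in electronic energy above the minimum at the reactant end of the path at ωB97M-V/def2-TZVP//B3LYP-D3(BJ)/def2-SVP in the gas phase that comes to 75.1 kcal/mol. The blind forecast of 62.0 kcal/mol for the barrier in electronic energy above the minimum at the reactant end of the path at ωB97M-V/def2-TZVP//B3LYP-D3(BJ)/def2-SVP in the gas phase came out 13.1 kcal/mol too low.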